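`C[C:1]#[N+:9][CH2-:5].CS[CH:8]=[CH2:2]`

A methyl group sits on C1 and a methylthio group sits on C8 in the reaction as drawn: `C[C:1]#[N+:9][CH2-:5].CS[CH:8]=[CH2:2]>>CS[C@@H:8]1[CH2:5][N:9]=[C:1](C)[CH2:2]1`. As drawn, from left to right, this step is a 1,3-dipolar cycloaddition of a nitrile ylide to an alkene.

What does the ylide bring? In `[CH2-:5][N+:9]#[C:1]C`, a chain of four heavy atoms runs from the methyl carbon through C1 and N9 to C5. C1 bears the methyl group and is joined to N9 by a triple bond. N9 carries a formal positive charge. C5 is a methylene end with a formal negative charge, bonded to N9. The two carbon ends of the ylide are therefore C1 and C5, with N9 between them.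

What does the alkene bring? In `[CH2:2]=[CH:8]SC`, C8 and C2 are joined by a double bond. C8 bears the sulfur of the methylthio group and one hydrogen. C2 is a methylene end with two hydrogens and no other group.

Which atoms become bonded? Two bonds form, and they join the ends of one molecule to the ends of the other. C1-C2 forms between the ylide carbon that bears the methyl group and the methylene end of the alkene. C5-C8 forms in the same step, between the methylene end of the ylide and the alkene carbon that bears sulfur. C2-C8 drops to a single bond.

What is new in the product, `CS[C@@H:8]1[CH2:5][N:9]=[C:1](C)[CH2:2]1`? It contains a five-membered ring of C1, C2, C8, C5 and N9. C1 bears its methyl group and a double bond to N9, C8 is a stereocentre with the methylthio group and one hydrogen, and C2 and C5 are ring methylene groups. The formal charges are gone.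

In this class two molecules meet at the saddle point; level, geometries and harmonic frequencies: B3LYP-D3(BJ)/def2-SVP, gas phase; both barriers count from the separated molecules. Vibrations keep half a quantum each even at absolute zero: the zero-point energy; its change on the way to the saddle point goes into the barrier. This reaction's barrier: 5.8 kcal/mol in electronic energy, 6.8 kcal/mol with zero-point energy; the correction is +1.0 kcal/mol. Over 104 counted reactions of the class: a median of +1.4 kcal/mol, +1.0 kcal/mol to +1.6 kcal/mol for four in five. What to try on a further reaction of the class: add 1.4 kcal/mol, allow a margin of 0.4 kcal/mol; at least four cases in five stayed inside that. 5.8 kcal/mol plus 1.4 kcal/mol makes 7.2 kcal/mol; computed: 6.8 kcal/mol; the gap, 0.4 kcal/mol, lies inside the margin.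

How often such an estimate holds was counted on some computed cases of the class; for further cases it may hold less often.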